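In `Cl[c:8]1nc[cH:7][n:6][n:5]1`, a six-membered ring with three nitrogen atoms, chlorine sits on C8, which is bonded to N5 and to an unlabelled ring nitrogen, and hydrogen sits on C7, which is bonded to N6. In `COc1ccccc1C[C:3]#[CH:1]`, a terminal alkyne, C1 carries hydrogen and C3 carries a methylene group, which links the triple bond to a benzene ring with a methoxy group on the neighbouring ring carbon. The reaction as drawn is `Cl[c:8]1nc[cH:7][n:6][n:5]1.COc1ccccc1C[C:3]#[CH:1]>>COc1ccccc1C[c:3]1[cH:7]cn[c:8](Cl)[cH:1]1.[N:6]#[N:5]`. As drawn, from left to right, this step is a Diels-Alder reaction of a triazine or pyridazine with an alkyne in which dinitrogen leaves in the same kinetic step. From the saddle point the path followed at this level leads down to the aromatic ring and dinitrogen; at the bicyclic adduct's geometry, far below the saddle point, it crosses a nearly flat shelf, falling only a little, without stopping at a minimum: on this path cycloaddition and loss of dinitrogen are one step. Two bonds form, C8-C1 and C7-C3, each between a triazine carbon and an alkyne carbon: the chlorine-bearing C8 joins the hydrogen-bearing C1, and the hydrogen-bearing C7 joins C3, the carbon with the methylene group. Two bonds break, C8-N5 and N6-C7, and N5 and N6, adjacent in the triazine ring, leave as `N#N`. The new six-membered ring of `COc1ccccc1C[c:3]1[cH:7]cn[c:8](Cl)[cH:1]1`, a pyridine, runs through C3, C7, an unlabelled carbon, the unlabelled nitrogen, C8 and C1. C1-C3, the triple bond of `[CH:1]#[C:3]Cc1ccccc1OC`, is a ring bond there. In that ring C8 is bonded to the nitrogen, and C3 stands para to the nitrogen. One level serves throughout, B3LYP-D3(BJ)/def2-SVP, and the energies are electronic; the geometries are those optimised in the gas phase, and a solvent model enters by single-point energies on them; a barrier is counted from the separated molecules. This step's barrier stands at 18.6 kcal/mol in a conductor-like polarizable continuum model of acetonitrile and at 19.9 kcal/mol in the SMD (solvation model based on density) continuum model of acetonitrile; the shift with the change of model is +1.3 kcal/mol. Taking the 208 counted steps of the class together, a median shift of +0.9 kcal/mol is found, and a span of +0.4 kcal/mol to +1.4 kcal/mol for eight of ten; this step belongs to those counted and lies within that span. With a further step of the class in view, the barrier in the SMD model of acetonitrile is estimated as the one in the conductor-like model of acetonitrile plus 0.9 kcal/mol; the margin on that is 0.5 kcal/mol, the span's greatest distance from the median; the margin speaks of the shift alone and leaves open whether either model is right; at 0.5 kcal/mol the margin is over half of the median's 0.9 kcal/mol: the rule says which way the barrier shifts rather than how far. On the present step 18.6 kcal/mol plus 0.9 kcal/mol comes out at 19.5 kcal/mol, and the calculation in the SMD model of acetonitrile has 19.9 kcal/mol, a distance of 0.4 kcal/mol, inside the margin; without the 0.9 kcal/mol of the rule the gap is 1.3 kcal/mol.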